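How high is the barrier for `[N-:2]=[N+:1]=[O:6].C[C:3]#[C:8]C(F)F>>C[c:3]1[n:2][n:1][o:6][c:8]1C(F)F`, and what does its transition state look like?

Seeing only the two structures, the forecaster thought that the chain of two nitrogens and an oxygen would be a very reluctant dipole. Let us take that thought slowly, and look at what is drawn. As drawn, from left to right, this step is a 1,3-dipolar cycloaddition of nitrous oxide to an alkyne. Partner A is `[N-:2]=[N+:1]=[O:6]`, which bears N1, N2 and O6, and partner B is `C[C:3]#[C:8]C(F)F`, which bears C3 and C8. In partner A, N2 is bonded to N1 and N1 to O6, a straight run of three atoms. In partner B, a triple bond joins C3 and C8; C3 carries the methyl group and C8 carries the difluoromethyl group. On the right of the arrow, C3, N2, N1, O6 and C8 make up a five-membered ring. Two bonds form, O6-C8 and N2-C3.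

What is there to settle, then? There is the height of the barrier, there are the lengths of the two new bonds at the transition state, and there is the place of that transition state on the path.

Now back to the forecaster's reasoning, one question at a time. The forecaster reasoned that partner A would be strongly stabilized and that its frontier orbitals would be low-lying and poorly matched to an ordinary alkyne. It expected the barrier to be high for that reason. The forecaster judged that the methyl group would raise the donor ability of partner B somewhat. It thought that the difluoromethyl group would do little to help.

On the two new bonds, the forecaster reasoned that the nitrogen end of partner A would be the more nucleophilic and polarizable terminus, though it probably mistook the nucleophilic end, which in nitrous oxide is usually taken to be the oxygen. It concluded that N2-C3 should be the more advanced bond at the transition state. By the same reasoning, the oxygen end should be harder and less willing to commit, so O6-C8 should be noticeably longer. The forecaster argued that the substituents should reinforce this pairing. It reasoned that the difluoromethyl group would draw density from C8 and make that carbon the natural partner for the oxygen end, but it was probably mistaken, as such a group tends to leave the far carbon, C3, the more electron-poor. It thought that the methyl group would leave C3 ready to accept the nitrogen.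

Last comes the place on the path. The forecaster reasoned that a strongly exothermic step with a high barrier should be neither early nor clearly late. It concluded that the transition state would be central.

Keep those points in mind, and let us turn to the calculation, beginning with the energy. Here the level is ωB97M-V/def2-TZVP//B3LYP-D3(BJ)/def2-SVP in the gas phase, energies are told in electronic energy and a barrier is measured from the complex of the two partners, save where something else is named. How many stages are there? The path runs in one stage. For the overall step the calculation gives a -40.9 kcal/mol reaction energy at ωB97M-V/def2-TZVP//B3LYP-D3(BJ)/def2-SVP in the gas phase, in electronic energy, between the minima at the two ends of the path.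

And how high is the climb? One set of structures, the saddle point and the minima on both sides as optimised at B3LYP-D3(BJ)/def2-SVP, gives a barrier in electronic energy above the complex of the two partners in the gas phase of 28.5 kcal/mol at B3LYP-D3(BJ)/def2-SVP, 28.7 kcal/mol at PBE0-D3(BJ)/def2-SVP, 32.9 kcal/mol at ωB97X-D/6-311+G(d,p), 34.5 kcal/mol at ωB97X-D/def2-TZVP and 32.1 kcal/mol at ωB97M-V/def2-TZVP. The blind forecast of 31.0 kcal/mol for the barrier in electronic energy above the complex of the two partners at ωB97M-V/def2-TZVP//B3LYP-D3(BJ)/def2-SVP in the gas phase turned out 1.1 kcal/mol too low, which counts as a hit.

You may also ask about a surrounding medium, so here are two cases. The barrier, counted from the complex of the two partners, moves by 0.5 kcal/mol on the way from the gas phase into the SMD (solvation model based on density) continuum model of acetonitrile, at B3LYP-D3(BJ)/def2-SVP, in electronic energy: the two values count as about the same. The barrier, counted from the complex of the two partners, moves by 0.3 kcal/mol on the way from the gas phase into the SMD (solvation model based on density) continuum model of toluene, at B3LYP-D3(BJ)/def2-SVP, in electronic energy: the two values count as about the same.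

Now for the geometry of the saddle point, taking the nitrogen side to begin with. The optimised structure has N2-C3 at 2.04 Å at the transition state. The forecast of 2.10 Å for N2-C3 turned out 0.06 Å too long, which counts as a hit.

On the oxygen side, the same structure has O6-C8 at 2.11 Å. The forecast of 2.40 Å for O6-C8 turned out 0.29 Å too long.

For a yardstick, look at the ring in the product, which carries N2-C3 at 1.38 Å at the product end of the path and O6-C8 at 1.34 Å.

Lengths are one measure, and bond orders are another. By bond order is meant the Wiberg bond order in the IAO basis, by charge the IAO charge, at B3LYP-D3(BJ)/def2-SVP. The bond order of N2-C3 at the transition state, 0.37, is larger than that of O6-C8, 0.28. Inside the two partners, the saddle point carries a bond order of 1.43 for O6-N1 at the transition state, a bond order of 2.13 for N1-N2 and a bond order of 2.41 for C8-C3.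

Which way does charge move between the partners? Partner B has given up 0.09 e of charge at the transition state, and partner A has taken up 0.09 e of charge at the transition state. Beside that stand the frontier orbitals: the gap from the HOMO of partner B to the LUMO of partner A at B3LYP-D3(BJ)/def2-SVP, 7.3 eV, is smaller than the gap from the HOMO of partner A to the LUMO of partner B at B3LYP-D3(BJ)/def2-SVP, 9.6 eV.

That leaves the place of the saddle point on the path, so let us ask how far the new bonds have come. N2-C3 stands at 30% of its change in bond order at the transition state, and O6-C8 stands at 24% of its change in bond order. The two forming bonds have made 27% of their change in bond order on average. The calculation assigns this structure a synchronicity of 0.89 at the transition state. The blind forecast that the transition state would be central does not hold: the saddle point is early.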